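In `C/[CH:3]=[N+:9](/C)[O-:1]`, C3 carries a methyl group and a hydrogen, N9 carries a methyl group and a formal positive charge, and O1 carries a formal negative charge. In `C/[CH:6]=[CH:2]/C1OCCO1`, C6 carries a methyl group, and C2 carries a ring that holds two oxygen atoms. The drawn product is `C[C@H:3]1[N:9](C)[O:1][C@@H:6](C)[C@@H:2]1C1OCCO1`.

The bond C3-C2 forms and the bond O1-C6 forms, so a ring closes through N9. C3-N9 drops to a single bond, and so does C2-C6. The transition state here is exo, with methyl as the reference group on the alkene, and its reacting atoms form a ring of five atoms.

The step drawn here, read from left to right, is a 1,3-dipolar cycloaddition of a nitrone to an alkene.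

How high is this saddle point, and how many numbers can stand for its height? The level is ωB97M-V/def2-TZVP//B3LYP-D3(BJ)/def2-SVP in the gas phase, the energies are given in electronic energy and a barrier is counted from the separated molecules, unless something else is named. On that convention the step has a barrier of 11.8 kcal/mol above the separated molecules, in electronic energy at ωB97M-V/def2-TZVP//B3LYP-D3(BJ)/def2-SVP in the gas phase.

What does the vibrational ground state do to this height? Zero-point energy is the vibrational energy that a molecule keeps even in its lowest quantum state. With this term included, the step has a barrier of 13.4 kcal/mol above the separated molecules, in electronic energy with zero-point energy at ωB97M-V/def2-TZVP//B3LYP-D3(BJ)/def2-SVP in the gas phase.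

And the further kinds of energy? In enthalpy the step has a barrier of 12.7 kcal/mol above the separated molecules, in enthalpy at ωB97M-V/def2-TZVP//B3LYP-D3(BJ)/def2-SVP in the gas phase. Turning to free energy, the calculation arrives at a barrier of 27.0 kcal/mol above the separated molecules, in free energy (harmonic, 1 atm) at ωB97M-V/def2-TZVP//B3LYP-D3(BJ)/def2-SVP in the gas phase. Treating the low modes after Grimme brings a barrier of 27.4 kcal/mol above the separated molecules, in free energy (low modes after Grimme, 1 atm) at ωB97M-V/def2-TZVP//B3LYP-D3(BJ)/def2-SVP in the gas phase. With the standard state changed as well, the step has a barrier of 25.5 kcal/mol above the separated molecules, in free energy (low modes after Grimme, 1 M) at ωB97M-V/def2-TZVP//B3LYP-D3(BJ)/def2-SVP in the gas phase.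

From where is the barrier counted? So far the zero has been the separated molecules. The two partners also form a complex, and from that complex the step has a barrier of 19.2 kcal/mol above the complex of the two partners, in electronic energy at ωB97M-V/def2-TZVP//B3LYP-D3(BJ)/def2-SVP in the gas phase. In free energy the same zero carries a barrier of 21.8 kcal/mol above the complex of the two partners, in free energy (low modes after Grimme, 1 M) at ωB97M-V/def2-TZVP//B3LYP-D3(BJ)/def2-SVP in the gas phase.

How far apart do the two zeros lie?

Counted from the complex of the two partners the barrier in electronic energy at B3LYP-D3(BJ)/def2-SVP in the gas phase is 10.0 kcal/mol higher than counted from the separated molecules. One caution: in a basis of this size each partner borrows the other's basis functions once the two are close, which lowers the complex and the transition state by a few kcal/mol against the separated molecules (basis-set superposition).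

Where does the step lead?

The path has a reaction energy of -21.5 kcal/mol between the minima at the two ends of the path, in electronic energy at B3LYP-D3(BJ)/def2-SVP in the gas phase. The step has a reaction energy of -27.9 kcal/mol between the minima at the two ends of the path, in electronic energy at ωB97M-V/def2-TZVP//B3LYP-D3(BJ)/def2-SVP in the gas phase.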